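The bonds to be made and broken, named by their atom labels, are read from the drawn reaction: `CO[C:6]1=[CH:9][CH:1]=[CH:4]CC1.O=[N+]([O-])[C:3]#[C:7]C(F)(F)F>>CO[C@@:6]12CC[C@@H:4]([CH:1]=[CH:9]1)[C:3]([N+](=O)[O-])=[C:7]2C(F)(F)F`. As drawn, from left to right, this step is a Diels-Alder reaction with an alkyne as the dienophile. The left side holds two molecules. One is a six-membered carbon ring with a methoxy group, `CO[C:6]1=[CH:9][CH:1]=[CH:4]CC1`, whose two carbon-carbon double bonds, C6-C9 and C1-C4, are joined through the single bond C9-C1. The other is an open-chain alkyne, `O=[N+]([O-])[C:3]#[C:7]C(F)(F)F`, whose triple bond is C7-C3. The right side holds one molecule, the bicyclic `CO[C@:6]12[CH:9]=[CH:1][C@H:4](CC1)[C:3]([N+](=O)[O-])=[C:7]2C(F)(F)F`. Two bonds form: C6-C7 and C4-C3. C6-C9 drops to a single bond. C1-C4 drops to a single bond. C9-C1 rises to a double bond. C7-C3 goes from a triple to a double bond. No pair of atoms bonded on the left side ends unbonded on the right. The methoxy group stands on C6, the trifluoromethyl group on C7 and the nitro group on C3, while C4 is a ring carbon bearing one hydrogen. The new bond C6-C7 thus joins the methoxy-bearing carbon to the trifluoromethyl-bearing carbon, and the new bond C4-C3 joins the ring carbon with its hydrogen to the nitro-bearing carbon. C6, C9, C1, C4, C3 and C7 make up a new six-membered ring. C6 and C4 are the two bridgeheads of the product, each with four single bonds, and the two methylene carbons of the old ring form one bridge between them.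
In this class two molecules become one; both reaction energies are taken between the separate, relaxed molecules of the two sides, the reactant side's energy being taken off the product side's; energies, geometries and harmonic frequencies alike come from B3LYP-D3(BJ)/def2-SVP, gas phase; free energies are for ideal gases at 298.15 K, each species at 1 atm. A correction of +19.8 kcal/mol leads from this step's reaction energy of -64.7 kcal/mol in electronic energy to -44.9 kcal/mol in free energy. Two molecules end as one, so free motion has turned into vibration: the entropy term alone comes to +17.0 kcal/mol; zero-point energy and thermal enthalpy make up the other +2.8 kcal/mol of the correction. Over all 22,021 computed steps in which two molecules become one, whatever their class, none larger than 28 non-hydrogen atoms, around a median of +18.1 kcal/mol, four in five of the corrections lie from +16.1 kcal/mol to +19.7 kcal/mol; for a similar step of a class not counted here: add 18.1 kcal/mol to its electronic reaction energy; margin 2.0 kcal/mol. That count is mostly of cycloadditions, though, and a whole class of any kind can lie outside its margin, often at about 15 kcal/mol. In this one class 121 steps are counted: median correction +16.6 kcal/mol, four fifths of them between +15.6 kcal/mol and +19.0 kcal/mol; this step lies over that range. On a further step of the class the estimate of the reaction energy in free energy is its electronic reaction energy plus 16.6 kcal/mol, give or take 2.4 kcal/mol, as far as that range reaches from the median; the two margins come from how far the corrections scatter; the error of the level itself is in neither. On this step, by the count of molecules alone, -64.7 kcal/mol plus 18.1 kcal/mol gives -46.6 kcal/mol, 1.7 kcal/mol from the computed -44.9 kcal/mol: inside the count's margin of 2.0 kcal/mol. The class's rule yields -64.7 kcal/mol plus 16.6 kcal/mol, that is -48.1 kcal/mol, and leaves 3.2 kcal/mol to the computed -44.9 kcal/mol: outside the class's margin of 2.4 kcal/mol; on this step the rule by the count of molecules is the closer of the two.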